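The forecaster could see the structures, the bonds that change and what was asked of it, and it could see no number of the calculation. The structures are these: `COC(=O)[C:9]1=[C:1](c2ccc(Cl)cc2)[C@H:2]2O[C@@H:8]1[CH:6]=[CH:5]2>>COC(=O)[C:9]#[C:1]c1ccc(Cl)cc1.o1[cH:2][cH:5][cH:6][cH:8]1`. The step drawn here, read from left to right, is a retro-Diels-Alder loss of an alkyne from a 7-oxanorbornadiene to a furan.

What can anyone read off the drawing? C2 and C8 are the two ring carbons that carry the bridging oxygen, and a double bond joins C5 to C6 between them. C1 bears the chlorophenyl group, C9 bears the methyl ester group, and the two are joined by a double bond on the left. On the right, C9-C1 is a triple bond with both groups still in place. C2-C1 and C8-C9 break. C5-C6 drops to a single bond, and C2-C5 and C6-C8 each rise to a double bond in the furan.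

From these drawings the forecaster reasoned that the products should lie clearly below the reactant. It expected the new furan ring and the alkyne, conjugated at both ends, to pay for the bonds lost. The forecaster concluded that the transition state should sit toward the reactant side, early on the path. It pictured both breaking bonds as stretched and still far from broken.

The forecaster argued that the two bonds would stretch unequally. It thought that the ester group on C9 could accept electron density from the cleavage of C8-C9. It judged that the oxygen bridge next to C8 would support that same bond as well. The aryl group on C1 was thought to help the cleavage of C2-C1 less. The forecaster concluded that C8-C9 would be the longer of the two at the transition state.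

On the height of the barrier, the forecaster reasoned that the conjugating groups at both alkyne ends would lower the cost. It expected the low modes of the transition state to offset part of the enthalpy of breaking the bonds.

What has to be known to test any of this? Three things: how long each breaking bond has become, how much of each bond is left, and how high the climb is.

Begin with the intact bicycle, where the optimised structure has C2-C1 measuring 1.57 Å at the reactant end of the path. The calculation then places C2-C1 measuring 2.32 Å at the transition state, and the forecast of 2.12 Å for C2-C1 came out 0.20 Å too short. What of the other bond? The bicycle has C8-C9 measuring 1.55 Å at the reactant end of the path. In the computed saddle structure there stands C8-C9 measuring 2.10 Å at the transition state. The forecast of 2.26 Å for C8-C9 came out 0.16 Å too long. Set side by side, C8-C9 at the transition state, 2.10 Å, is shorter than C2-C1, 2.32 Å.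

A length by itself leaves open how much bonding remains at that point. For what comes next, the charges are IAO charges and the bond orders are of Wiberg's kind, in the IAO basis, at B3LYP-D3(BJ)/def2-SVP. The two breaking bonds show a bond order of 0.31 for C2-C1 at the transition state and a bond order of 0.39 for C8-C9. And the bonds that stay? The alkyne carbons have a bond order of 2.22 for C9-C1. Among the carbons of the coming furan, the calculation has a bond order of 1.35 for C2-C5, a bond order of 1.31 for C6-C8 and a bond order of 1.52 for C5-C6.

How far along the path does all this place the transition state? C2-C1 stands at 67% of its change in bond order, and C8-C9 stands at 59% of its change in bond order. On average the two breaking bonds stand at 63% of their change in bond order. The blind forecast that the transition state would be early does not hold: the transition state is late.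

How many stages does the path have? The path has a single stage. There remains the height of the climb, and that needs a convention. Here the level is ωB97M-V/def2-TZVP//B3LYP-D3(BJ)/def2-SVP in the gas phase and the energies are given in free energy (low modes after Grimme, 1 atm), unless something else is named; a barrier is counted from the minimum at the reactant end of the path. For this step the calculation gives a barrier in free energy (low modes after Grimme, 1 atm) above the minimum at the reactant end of the path at ωB97M-V/def2-TZVP//B3LYP-D3(BJ)/def2-SVP in the gas phase that comes to 38.0 kcal/mol. The blind forecast of 27.0 kcal/mol for the barrier in free energy (low modes after Grimme, 1 atm) above the minimum at the reactant end of the path at ωB97M-V/def2-TZVP//B3LYP-D3(BJ)/def2-SVP in the gas phase came out 11.0 kcal/mol too low.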